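`[CH:9]#[N+:2][CH2-:5].C1C[CH:7]=[CH:4]O1>>C1C[C@@H:7]2[CH2:5][N:2]=[CH:9][C@@H:4]2O1`

`C[C:9]#[N+:2][CH2-:5].C1C[CH:7]=[CH:4]O1>>C[C:9]1=[N:2][CH2:5][C@@H:7]2CCO[C@H:4]12`

As drawn, from left to right, either reaction is a 1,3-dipolar cycloaddition of a nitrile ylide to an alkene.

Both reactions use the same alkene partner, a five-membered ring of four carbons and one oxygen with a double bond between C4 and C7; C4 is the ring carbon bonded to the oxygen. Both also use a three-atom nitrile ylide chain: C9 triply bonded to a positively charged N2, and N2 bonded to C5, a methylene end with a formal negative charge. In each reaction C9-C4 forms and C5-C7 forms, C4-C7 drops to a single bond, and no bond is drawn as breaking. The one changed group stands on C9, an atom that takes a new bond: the hydrogen member carries hydrogen there, the methyl member a methyl group. Each product has two five-membered rings sharing C4-C7, the new ring being C9, N2, C5, C7 and C4, with a carbon-nitrogen double bond between C9 and N2.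

No structure is optimised anew for the other kind of energy: geometries and harmonic frequencies are those of B3LYP-D3(BJ)/def2-SVP; gaps of 1.0 kcal/mol or less are left uncalled; all barriers here come from one level, B3LYP-D3(BJ)/def2-SVP, in the gas phase; for either member a barrier is the height above the separated molecules; the zero-point-corrected energy is the electronic energy plus the zero-point energy of the harmonic vibrations.

The barriers in electronic energy are 6.8 kcal/mol for the hydrogen member and 5.5 kcal/mol for the methyl member: the methyl member has the lower barrier, by 1.3 kcal/mol.

In the zero-point-corrected energy one finds a barrier of 8.4 kcal/mol for the hydrogen member and of 6.5 kcal/mol for the methyl member: the methyl member has the lower barrier, by 1.9 kcal/mol.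

The change from electronic energy to the zero-point-corrected energy moves the hydrogen member's barrier by +1.6 kcal/mol and the methyl member's by +1.0 kcal/mol; the gap between the two, counted as the methyl member's barrier less the hydrogen member's, changes from -1.3 kcal/mol to -1.9 kcal/mol, by 0.6 kcal/mol.

Across 128 counted pairs of 130 reactions in this class, a barrier's move has a median size of 1.3 kcal/mol, a gap's move one of 0.2 kcal/mol, and eight of ten gaps move by no more than 0.4 kcal/mol; where the gap is called in electronic energy, in 94 pairs, the order holds in the zero-point-corrected energy in 93, turns in none and is too close to call in 1; the class's count takes in this pair too.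

Where a further pair of the class comes in, take the gap in electronic energy as the estimate of the gap in the zero-point-corrected energy, usually to within 0.4 kcal/mol; against a gap's 0.2 kcal/mol, a barrier's own median move is 1.3 kcal/mol: twice as much or more; none of these numbers says how accurate the harmonic treatment is.

Worked on this pair: a move of 0.6 kcal/mol, beyond the allowance of 0.4 kcal/mol; the pair's order holds: the methyl member has the lower barrier in electronic energy and in the zero-point-corrected energy.

How often such an estimate holds was counted on some computed cases of the class; for further cases it may hold less often.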